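Which bonds have to be made and broken in `CC(C)[C:1]1=[CH:6][CH:5]=[CH:9][C@@H:7]1[SiH3:4]>>CC(C)[C@@:1]1([SiH3:4])[CH:6]=[CH:5][CH:9]=[CH:7]1`? Si4-C1 forms and Si4-C7 breaks. You can read the rest off the drawing. The five ring atoms are C1, C6, C5, C9 and C7, and C1 and C7 are neighbours. The silyl group stands on C7 in the reactant and on C1 in the product, while C1 carries the isopropyl group on both sides. What becomes of the double bonds? In the same step C1-C6 and C5-C9 each drop to a single bond, and C6-C5 and C7-C9 each rise to a double bond. As drawn, from left to right, this step is a [1,5]-sigmatropic shift of a silyl group around a cyclopentadiene ring.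

The saddle point and the minima on both sides were optimised at B3LYP-D3(BJ)/def2-SVP, and every other level you meet today is a single point on those geometries. Two questions are open. How high is the barrier, and how far does its number differ from one level to the next? What follows is electronic energy at B3LYP-D3(BJ)/def2-SVP in the gas phase wherever nothing else is named, with each barrier counted from the reactant at its lowest located minimum. For the step at hand the calculation gives a 14.7 kcal/mol barrier in electronic energy above the reactant at its lowest located minimum at B3LYP-D3(BJ)/def2-SVP in the gas phase. What about the two ends of the step? Between them stands a reaction energy of 3.7 kcal/mol in electronic energy between the separate, relaxed molecules of the two sides at B3LYP-D3(BJ)/def2-SVP in the gas phase.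

Now change the basis set alone. Here you get a 14.6 kcal/mol barrier in electronic energy above the reactant at its lowest located minimum at B3LYP-D3(BJ)/def2-TZVP//B3LYP-D3(BJ)/def2-SVP in the gas phase. The two sides of the step stand at a reaction energy of 4.0 kcal/mol in electronic energy between the separate, relaxed molecules of the two sides at B3LYP-D3(BJ)/def2-TZVP//B3LYP-D3(BJ)/def2-SVP in the gas phase. How large is the shift? In electronic energy in the gas phase, the change from B3LYP-D3(BJ)/def2-SVP to B3LYP-D3(BJ)/def2-TZVP//B3LYP-D3(BJ)/def2-SVP moves the barrier, counted from the reactant at its lowest located minimum, by 0.1 kcal/mol, which counts as about the same.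

Next comes a new functional, taken with two basis sets. The first pairing brings a 12.7 kcal/mol barrier in electronic energy above the reactant at its lowest located minimum at M06-2X/6-31G(d)//B3LYP-D3(BJ)/def2-SVP in the gas phase. For the two sides you read a reaction energy of 3.1 kcal/mol in electronic energy between the separate, relaxed molecules of the two sides at M06-2X/6-31G(d)//B3LYP-D3(BJ)/def2-SVP in the gas phase. And its shift? In electronic energy in the gas phase, the change from B3LYP-D3(BJ)/def2-SVP to M06-2X/6-31G(d)//B3LYP-D3(BJ)/def2-SVP lowers the barrier, counted from the reactant at its lowest located minimum, by 2.0 kcal/mol.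

Keep that functional and change the basis set. This time the step costs a 12.7 kcal/mol barrier in electronic energy above the reactant at its lowest located minimum at M06-2X/6-311+G(d,p)//B3LYP-D3(BJ)/def2-SVP in the gas phase. The two sides come to a reaction energy of 3.1 kcal/mol in electronic energy between the separate, relaxed molecules of the two sides at M06-2X/6-311+G(d,p)//B3LYP-D3(BJ)/def2-SVP in the gas phase. What does the shift say here? In electronic energy in the gas phase, the change from B3LYP-D3(BJ)/def2-SVP to M06-2X/6-311+G(d,p)//B3LYP-D3(BJ)/def2-SVP lowers the barrier, counted from the reactant at its lowest located minimum, by 2.0 kcal/mol.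

Two levels remain, each with a functional of its own. One of them brings an 11.8 kcal/mol barrier in electronic energy above the reactant at its lowest located minimum at PBE0-D3(BJ)/def2-TZVP//B3LYP-D3(BJ)/def2-SVP in the gas phase. Its two sides stand at a reaction energy of 3.9 kcal/mol in electronic energy between the separate, relaxed molecules of the two sides at PBE0-D3(BJ)/def2-TZVP//B3LYP-D3(BJ)/def2-SVP in the gas phase. And the shift? In electronic energy in the gas phase, the change from B3LYP-D3(BJ)/def2-SVP to PBE0-D3(BJ)/def2-TZVP//B3LYP-D3(BJ)/def2-SVP lowers the barrier, counted from the reactant at its lowest located minimum, by 2.9 kcal/mol.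

The remaining level gives you a 14.4 kcal/mol barrier in electronic energy above the reactant at its lowest located minimum at ωB97X-D/def2-SVP//B3LYP-D3(BJ)/def2-SVP in the gas phase. Across the step you find a reaction energy of 3.7 kcal/mol in electronic energy between the separate, relaxed molecules of the two sides at ωB97X-D/def2-SVP//B3LYP-D3(BJ)/def2-SVP in the gas phase. What is the shift this time? In electronic energy in the gas phase, the change from B3LYP-D3(BJ)/def2-SVP to ωB97X-D/def2-SVP//B3LYP-D3(BJ)/def2-SVP moves the barrier, counted from the reactant at its lowest located minimum, by 0.3 kcal/mol, which counts as about the same.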